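What could the forecaster see? It had the drawn structures, the bonds that change, the level and the medium. It had no barrier, distance or bond order from any calculation. The reaction as drawn is `Br[C:4](=[CH2:2])[CH:8]=[O:5].C/[CH:6]=[CH:7]/Sc1ccccc1>>C[C@@H:6]1[CH2:2][C:4](Br)=[CH:8][O:5][C@H:7]1Sc1ccccc1`. As drawn, from left to right, this step is a hetero-Diels-Alder reaction of a heterodiene with an alkene. The group on the alkene carbon without the donor sits under the heterodiene's two inner atoms, and the donor group on the alkene points away from them. Of the two molecules, partner A is `[CH2:2]=[C:4](Br)[CH:8]=[O:5]`, which bears C2, C4, O5 and C8, and partner B is `C/[CH:6]=[CH:7]/Sc1ccccc1`, which bears C6 and C7.

What can anyone read off the drawing? C2 is the methylene end of partner A, C4 carries the bromine, and C8 is the aldehyde carbon, bound to O5. In partner B, C6 carries the methyl group and C7 carries the sulfur. Two bonds form, C2-C6 and O5-C7, and the product has a six-membered ring. C2-C4, C8-O5 and C6-C7 each drop to a single bond, while C4-C8 rises to a double bond.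

The forecaster reasoned that the bromine and the aldehyde would make partner A poor in electrons. It reasoned that the sulfur lone pair would make C6 nucleophilic and would let C7 carry positive character. C6 should reach C2 first, so the forecaster expected a well advanced carbon-carbon bond. The forecaster argued that the carbon-oxygen bond would lag badly because the oxygen was only weakly nucleophilic. It pictured the carbon-oxygen distance stretched well beyond the carbon-carbon distance. The forecaster concluded that the saddle point would sit early on the path because the forming ring would still be loose. The forecaster judged that the sulfur donor and the bromine acceptor would lower the barrier, but that a thioether would be a weaker donor than an enamine.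

Each of those claims needs its own number, and the plainest comes from the geometry. How far apart are the carbons at the saddle point? The optimised structure has C2-C6 at 1.94 Å at the transition state. The forecast of 2.15 Å for C2-C6 proved 0.21 Å too long. And the other end of the ring? The same structure has O5-C7 at 2.57 Å. For the carbon-oxygen distance, the forecast of 2.70 Å for O5-C7 proved 0.13 Å too long, which counts as a hit. What do these two lengths have to reach? The product end of the path has C2-C6 at 1.54 Å at the product end of the path and O5-C7 at 1.42 Å.

Distances alone leave open how much bonding is present. By bond order is meant the Wiberg bond order in the IAO basis, by charge the IAO charge, at B3LYP-D3(BJ)/def2-SVP. The saddle point carries a bond order of 0.53 for C2-C6 at the transition state and a bond order of 0.14 for O5-C7. The bonds of the old framework need checking too. Partner A shows a bond order of 1.28 for C4-C8, a bond order of 1.35 for C2-C4 and a bond order of 1.60 for C8-O5, and partner B shows a bond order of 1.39 for C6-C7. How far along the way to the product is this? C2-C6 has made 54% of its change in bond order, and O5-C7 has made 14% of its change in bond order. On average the two forming bonds stand at 34% of their change in bond order. As for the place of the saddle point on the path, the blind forecast that the transition state would be early holds: the saddle point is early.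

What motion carries the system across? The calculation has a single imaginary frequency of 450i cm-1, and C2-C6 makes up 95% of the stretching of the two forming bonds in the imaginary mode. Has charge moved between the molecules by then? Partner A has taken up 0.29 e of charge at the transition state, and partner B has given up 0.29 e of charge at the transition state.

Now the energies, and the convention has to come before any of them. The setting, unless another is named: electronic energy, M06-2X/def2-TZVP//B3LYP-D3(BJ)/def2-SVP, the gas phase, with a barrier measured from the separated molecules. The path computed for this step runs through the endo saddle point. Endo and exo go by the alkene's methyl group here, and not by its thioether group. Which pair of orbitals stands closer? The gap from the HOMO of partner B to the LUMO of partner A at B3LYP-D3(BJ)/def2-SVP, 3.3 eV, is smaller than the gap from the HOMO of partner A to the LUMO of partner B at B3LYP-D3(BJ)/def2-SVP, 7.0 eV. What does it cost to bend both molecules into their saddle-point shapes, and what pays that back? The 16.6 kcal/mol of electronic energy to distort partner A, the 13.2 kcal/mol of electronic energy to distort partner B and the electronic interaction energy of -21.2 kcal/mol between them add up to the barrier of 8.6 kcal/mol in electronic energy above the separated molecules at B3LYP-D3(BJ)/def2-SVP in the gas phase. Between the two ends of the step lies a -32.3 kcal/mol reaction energy at M06-2X/def2-TZVP//B3LYP-D3(BJ)/def2-SVP in the gas phase, in electronic energy, between the separate, relaxed molecules of the two sides. What remains is the height of the climb, and the calculation arrives at a 17.1 kcal/mol barrier at M06-2X/def2-TZVP//B3LYP-D3(BJ)/def2-SVP in the gas phase, in electronic energy, above the separated molecules. The blind forecast of 16.0 kcal/mol for the barrier in electronic energy above the separated molecules at M06-2X/def2-TZVP//B3LYP-D3(BJ)/def2-SVP in the gas phase proved 1.1 kcal/mol too low, which counts as a hit.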